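`C/[N:8]=[C:6](\C)[CH-:1][N+:9]#[C:2]c1ccccc1`

Question: across eight members that differ only in the group on C2, how high is the barrier to closing the ring, and which other quantity goes along with it?

Take the phenyl member, `C/[N:8]=[C:6](\C)[CH-:1][N+:9]#[C:2]c1ccccc1`. C2 stands at one end of the reacting chain, triple-bonded to N9 and bearing the group that varies. N9 carries the formal positive charge and is bonded to C1, which bears one hydrogen and the formal negative charge. C1 is joined to C6, C6 bears a methyl group and is double-bonded to N8, and N8 bears the second methyl group. The chain thus runs C2, N9, C1, C6, N8, and its two ends can meet.

All eight members share that chain and this change, here in the phenyl member: `C/[N:8]=[C:6](\C)[CH-:1][N+:9]#[C:2]c1ccccc1>>C[n:8]1[c:6](C)[cH:1][n:9][c:2]1-c1ccccc1`. As drawn, C2-N8 forms as a new bond and none breaks. C2-N9 drops to a double bond, C6-N8 drops to a single bond, and C1-C6 rises to a double bond. The product `Cc1cnc(-c2ccccc2)n1C` is drawn with a five-membered ring holding two nitrogens.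

What differs sits directly on C2, the carbon that takes up the new bond, while the methyl groups on C6 and N8 stay in place in every member. The members fall into two groups by the atom that joins the varied group to C2. In tert-butyl, `C/[N:8]=[C:6](\C)[CH-:1][N+:9]#[C:2]C(C)(C)C`, and trifluoromethyl, `C/[N:8]=[C:6](\C)[CH-:1][N+:9]#[C:2]C(F)(F)F`, that atom is a saturated carbon, bearing three methyl groups in the one and three fluorines in the other. In the other six it is a carbon of a benzene ring. Within those six, phenyl carries no further group. Four members carry one group meta to the bond to C2: 3-chlorophenyl, 3-methoxyphenyl, 3-nitrophenyl, `C/N=C(\C)[CH-][N+]#Cc1cccc([N+](=O)[O-])c1`, and 3-(trifluoromethyl)phenyl. In 4-bromophenyl, `C/N=C(\C)[CH-][N+]#Cc1ccc(Br)cc1`, the bromine stands para to that bond.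

How high, then, is the barrier for each kind of group? Energies are given in electronic energy at ωB97M-V/def2-TZVP//B3LYP-D3(BJ)/def2-SVP in the gas phase, unless something else is named, and a barrier is counted from the minimum at the reactant end of the path.

Between the tert-butyl group and a substituted benzene ring on C2, the barrier in electronic energy above the minimum at the reactant end of the path at ωB97M-V/def2-TZVP//B3LYP-D3(BJ)/def2-SVP in the gas phase for the tert-butyl member, 0.5 kcal/mol, is lower than that for the 3-(trifluoromethyl)phenyl member, 2.2 kcal/mol. The trifluoromethyl group on C2 comes with a 1.1 kcal/mol barrier in electronic energy above the minimum at the reactant end of the path at ωB97M-V/def2-TZVP//B3LYP-D3(BJ)/def2-SVP in the gas phase for the trifluoromethyl member. Among the benzene rings, the 3-nitrophenyl and phenyl members form one pair, where the barrier in electronic energy above the minimum at the reactant end of the path at ωB97M-V/def2-TZVP//B3LYP-D3(BJ)/def2-SVP in the gas phase for the 3-nitrophenyl member, 2.6 kcal/mol, and that for the phenyl member, 2.0 kcal/mol, are about the same. A second pair has chlorine and the methoxy group at the meta position, and there the barrier in electronic energy above the minimum at the reactant end of the path at ωB97M-V/def2-TZVP//B3LYP-D3(BJ)/def2-SVP in the gas phase for the 3-chlorophenyl member, 2.3 kcal/mol, and that for the 3-methoxyphenyl member, 1.8 kcal/mol, are about the same. The remaining ring, with its para bromine, has a 2.3 kcal/mol barrier in electronic energy above the minimum at the reactant end of the path at ωB97M-V/def2-TZVP//B3LYP-D3(BJ)/def2-SVP in the gas phase for the 4-bromophenyl member. All eight span a range of 2.1 kcal/mol between the lowest and the highest value of the barrier in electronic energy above the minimum at the reactant end of the path at ωB97M-V/def2-TZVP//B3LYP-D3(BJ)/def2-SVP in the gas phase in the series. Beside this stands a range of 0.3 kcal/mol between the lowest and the highest value of the barrier in electronic energy above the minimum at the reactant end of the path at B3LYP-D3(BJ)/def2-SVP in the gas phase in the series.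

Now the reaction energy, taken by the same groups. With a saturated carbon on C2, the calculation has a reaction energy of -63.8 kcal/mol in electronic energy between the minima at the two ends of the path at ωB97M-V/def2-TZVP//B3LYP-D3(BJ)/def2-SVP in the gas phase for the tert-butyl member and a reaction energy of -70.4 kcal/mol in electronic energy between the minima at the two ends of the path at ωB97M-V/def2-TZVP//B3LYP-D3(BJ)/def2-SVP in the gas phase for the trifluoromethyl member. The plain ring and the para bromine come with a reaction energy of -67.1 kcal/mol in electronic energy between the minima at the two ends of the path at ωB97M-V/def2-TZVP//B3LYP-D3(BJ)/def2-SVP in the gas phase for the phenyl member and a reaction energy of -67.3 kcal/mol in electronic energy between the minima at the two ends of the path at ωB97M-V/def2-TZVP//B3LYP-D3(BJ)/def2-SVP in the gas phase for the 4-bromophenyl member. Next stand a reaction energy of -68.0 kcal/mol in electronic energy between the minima at the two ends of the path at ωB97M-V/def2-TZVP//B3LYP-D3(BJ)/def2-SVP in the gas phase for the 3-(trifluoromethyl)phenyl member and a reaction energy of -67.2 kcal/mol in electronic energy between the minima at the two ends of the path at ωB97M-V/def2-TZVP//B3LYP-D3(BJ)/def2-SVP in the gas phase for the 3-nitrophenyl member. The chlorine and methoxy rings complete the set with a reaction energy of -67.4 kcal/mol in electronic energy between the minima at the two ends of the path at ωB97M-V/def2-TZVP//B3LYP-D3(BJ)/def2-SVP in the gas phase for the 3-chlorophenyl member and a reaction energy of -66.1 kcal/mol in electronic energy between the minima at the two ends of the path at ωB97M-V/def2-TZVP//B3LYP-D3(BJ)/def2-SVP in the gas phase for the 3-methoxyphenyl member.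

Does the reaction energy go along with the barrier here?

Among the eight members, in six of the ten pairs that differ in both, the lower barrier in electronic energy above the minimum at the reactant end of the path at ωB97M-V/def2-TZVP//B3LYP-D3(BJ)/def2-SVP in the gas phase goes with the higher reaction energy between the minima at the two ends of the path, in the other four with the lower: the two do not go one way together.

Now the new bond between C2 and N8. By bond order is meant the Wiberg bond order in the IAO basis, at B3LYP-D3(BJ)/def2-SVP. How far has this bond come at the transition state? The transition state is early in all eight members. With a saturated carbon on C2, C2-N8 stands at 7% of its change in bond order at the transition state of the tert-butyl member, and C2-N8 stands at 5% of its change in bond order at the transition state of the trifluoromethyl member. With chlorine or the trifluoromethyl group on the benzene ring, C2-N8 stands at 4% of its change in bond order at the transition state of the 3-chlorophenyl member, and C2-N8 stands at 4% of its change in bond order at the transition state of the 3-(trifluoromethyl)phenyl member. With the nitro group or bromine on the ring, C2-N8 stands at 5% of its change in bond order at the transition state of the 3-nitrophenyl member, and C2-N8 stands at 5% of its change in bond order at the transition state of the 4-bromophenyl member. For the methoxy group and the plain ring, C2-N8 stands at 6% of its change in bond order at the transition state of the 3-methoxyphenyl member, and C2-N8 stands at 5% of its change in bond order at the transition state of the phenyl member.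

The distance between the two atoms is the other measure of this bond. For the saturated groups, the optimised structures have C2-N8 measuring 2.68 Å at the transition state of the tert-butyl member and C2-N8 measuring 2.76 Å at the transition state of the trifluoromethyl member. The plain ring, the para bromine and the nitro group come with C2-N8 measuring 2.72 Å at the transition state of the phenyl member, C2-N8 measuring 2.73 Å at the transition state of the 4-bromophenyl member and C2-N8 measuring 2.72 Å at the transition state of the 3-nitrophenyl member. For the rings with chlorine, the methoxy group and the trifluoromethyl group, the computed structures show C2-N8 measuring 2.75 Å at the transition state of the 3-chlorophenyl member, C2-N8 measuring 2.69 Å at the transition state of the 3-methoxyphenyl member and C2-N8 measuring 2.78 Å at the transition state of the 3-(trifluoromethyl)phenyl member.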